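Student: When fluoride displaces bromide at a benzylic carbon, how do the two bond changes share the path, and how high is the climb?

Tutor: Let us begin with what the drawing shows. The two reactants are `[F-:2]` and `Cc1ccc([CH2:3][Br:7])cc1`. The fluoride F2 is a bare anion with a formal negative charge. The carbon C3 is a methylene group: it carries two hydrogens, the bromine Br7, and a benzene ring. That ring bears a methyl group on the ring carbon opposite the one that holds C3. The products are `Cc1ccc([CH2:3][F:2])cc1` and `[Br-:7]`, and the ring and its methyl group are drawn the same on both sides of the arrow. The negative charge starts on F2 and ends on Br7. Only two bonds change: F2-C3 forms, and C3-Br7 breaks.

That leaves several things open. Where do the atoms stand at the start of the stretch in which these bonds change? Where on that stretch does the top of the energy profile lie? Which of the two bonds has come further there? How high is the barrier?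

Two conventions are needed for reading what comes next. On energies: unless something else is named, an energy here is an electronic energy at B3LYP-D3(BJ)/ma-def2-SVP (with p functions on hydrogen) in a conductor-like polarizable continuum model of acetonitrile, and a barrier is counted from the complex of the two partners; the geometries were optimised in that medium too. On bonding: by bond order is meant the Wiberg bond order in the IAO basis.

Now walk the path from the reactant end. Look at the distance from the fluoride to the methylene carbon, and at the bond from that carbon to bromine. In the calculation, 2% into the stretch of the path in which the bonds change, the electronic energy at B3LYP-D3(BJ)/ma-def2-SVP (with p functions on hydrogen) in a conductor-like polarizable continuum model of acetonitrile stands at 3.1 kcal/mol above the complex of the two partners; F2-C3 is 2.68 Å long (bond order 0.03), C3-Br7 is 2.11 Å long (0.84).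

Moving on, the thing to look for is the top of the profile. On the computed path, the transition state comes at 41% of the stretch of the path in which the bonds change. At that top the climb comes out as a barrier of 7.4 kcal/mol in electronic energy above the complex of the two partners at B3LYP-D3(BJ)/ma-def2-SVP (with p functions on hydrogen) in a conductor-like polarizable continuum model of acetonitrile. A single-point energy on the same geometries yields a barrier of 8.1 kcal/mol in electronic energy above the complex of the two partners at ωB97M-V/def2-TZVP//B3LYP-D3(BJ)/ma-def2-SVP (with p functions on hydrogen) in a conductor-like polarizable continuum model of acetonitrile.

Student: And beyond the top, what do I look at?

Tutor: The same two contacts around the methylene carbon, now on the product side, with the energy beside them. There the optimised path shows that 75% into the stretch of the path in which the bonds change, the electronic energy at B3LYP-D3(BJ)/ma-def2-SVP (with p functions on hydrogen) in a conductor-like polarizable continuum model of acetonitrile stands at 0.3 kcal/mol below the complex of the two partners; F2-C3 is 1.81 Å long (bond order 0.52), C3-Br7 is 2.80 Å long (0.14).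

Student: So do the two bonds change side by side, or does one go and then the other?

Tutor: That was the question left from the beginning, and it is settled by following the bond orders of both contacts over the whole stretch. As for the sequence, along the path F2-C3 lags behind C3-Br7.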